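Before any number exists, what is there to look at? The forecaster could see the structures, the list of bonds that change and the question put to it, and it could see no energy, no length and no charge from any calculation. Its evidence began with a drawing. That drawing is this: `[CH:9]#[N+:5][S-:2].CC(C)O[CH:6]=[C:8](C)C>>CC(C)O[C@H:6]1[CH:9]=[N:5][S:2][C:8]1(C)C`.

As drawn, from left to right, this step is a 1,3-dipolar cycloaddition of a nitrile sulfide to an alkene.

Partner A is `[CH:9]#[N+:5][S-:2]`, which bears S2, N5 and C9, and partner B is `C[C:8](C)=[CH:6]OC(C)C`, which bears C6 and C8. Two bonds are drawn as new, C9-C6 and S2-C8. Of the bonds already present, C6-C8 drops to a single bond and C9-N5 drops to a double bond. The product is a ring of five atoms. C6 carries the isopropoxy group, and C8 carries two methyl groups. What has to be known about this step? Three things: how high its barrier is, how long the two new contacts are at the transition state, and where that point lies along the path.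

The drawing alone settles none of these, and anything said at this stage can only be an expectation. The forecaster reasoned that the isopropoxy group would push electron density onto C8. It reasoned, mistakenly, that C6 would then prefer to bond to the dipole carbon C9; polarity would pair C9, the electrophilic end of a nitrile sulfide, with the electron-rich C8. The forecaster expected the large sulfur end to stay at a greater distance from C8 with its two methyl groups. The carbon end should therefore come closer to its final length than the sulfur end. The forecaster reasoned that a strongly exergonic closure of two sigma bonds would place the transition state early, with both forming distances still well beyond their product values. It thought that the empty orbital of a reactive dipole and the filled orbital of the enol ether would pair easily and ease the barrier. It reasoned that the freedom lost when two molecules join would add to the barrier in free energy.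

Now the calculation can be asked, one question at a time. Is there a single transition state to ask about at all? The path runs in one stage.

How long is the carbon contact, then, at each place that matters? The optimised structures have C9-C6 at 1.52 Å at the product end of the path and C9-C6 at 2.19 Å at the transition state. The forecast of 2.25 Å for C9-C6 is 0.06 Å longer than the calculated value and counts as a hit.

And the contact to sulfur? The same structures have S2-C8 at 1.88 Å at the product end of the path and S2-C8 at 2.88 Å at the transition state. For the sulfur end, the forecast of 2.60 Å for S2-C8 is 0.28 Å shorter than the calculated value.

A length alone leaves open how much of a bond is really there, and atoms of different size are hard to compare by distance. A sceptic wants a second measure. By bond order is meant the Wiberg bond order in the IAO basis, by charge the IAO charge, at B3LYP-D3(BJ)/def2-SVP. In the calculation the saddle region carries C9-C6 with a bond order of 0.31 at the transition state and S2-C8 with a bond order of 0.22. The bonds already present in the partners stand with C9-N5 with a bond order of 2.20 and C6-C8 with a bond order of 1.51. How far is that along the way to the product? C9-C6 has covered 32% of the way to its product bond order, and S2-C8 has covered 23% of the way to its product bond order. On average the two forming bonds stand at 28% of their change in bond order. The blind forecast that the transition state would be early holds: the saddle point is early.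

What remains is the cost, and for that the terms have to be fixed. Unless something else is named, an energy here is a free energy (low modes after Grimme, 1 atm) at ωB97M-V/def2-TZVP on geometries from B3LYP-D3(BJ)/def2-SVP in the gas phase, and a barrier is counted from the separated molecules. How far apart do the frontier orbitals of the two partners stand? The gap from the HOMO of partner B to the LUMO of partner A at B3LYP-D3(BJ)/def2-SVP, 5.0 eV, is smaller than the gap from the HOMO of partner A to the LUMO of partner B at B3LYP-D3(BJ)/def2-SVP, 7.2 eV. How much charge has crossed between them by the top of the path? Partner B has given up 0.09 e of charge at the transition state, and partner A has taken up 0.09 e of charge at the transition state.

Is the step worth anything overall? Comparing both sides, the calculation arrives at a -30.7 kcal/mol reaction energy in free energy (low modes after Grimme, 1 atm) between the separate, relaxed molecules of the two sides at ωB97M-V/def2-TZVP//B3LYP-D3(BJ)/def2-SVP in the gas phase.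

That figure concerns the two ends and leaves the climb between them open. What does it take to bring the partners into their transition-state shapes? The electronic distortion energy of partner A at B3LYP-D3(BJ)/def2-SVP in the gas phase, 16.1 kcal/mol, is larger than that of partner B, 9.1 kcal/mol. How do these costs meet the attraction between the partners? The 16.1 kcal/mol of electronic energy to distort partner A, the 9.1 kcal/mol of electronic energy to distort partner B and the electronic interaction energy of -15.5 kcal/mol between them add up to the barrier of 9.7 kcal/mol in electronic energy above the separated molecules at B3LYP-D3(BJ)/def2-SVP in the gas phase.

One quantity is still missing, the one the question began with. How high is the step in free energy? The answer is a 27.4 kcal/mol barrier in free energy (low modes after Grimme, 1 atm) above the separated molecules at ωB97M-V/def2-TZVP//B3LYP-D3(BJ)/def2-SVP in the gas phase. The blind forecast of 19.0 kcal/mol for the barrier in free energy (low modes after Grimme, 1 atm) above the separated molecules at ωB97M-V/def2-TZVP//B3LYP-D3(BJ)/def2-SVP in the gas phase lies 8.4 kcal/mol under the calculated value.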